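`C[C:1]#[N+:6][O-:8].C/[CH:2]=[CH:4]\Cl`

Let us take the bonds in turn, class. C1-C4 forms and O8-C2 forms. That is the whole list of new bonds, and nothing drawn as a bond is broken outright. The two partners are `C[C:1]#[N+:6][O-:8]` and `C/[CH:2]=[CH:4]\Cl`, and what comes out is `C[C:1]1=[N:6][O:8][C@@H:2](C)[C@H:4]1Cl`.

Look at what you can read from the drawings. In the three-atom partner C1 carries a methyl group and a triple bond to N6, N6 bears a formal positive charge, and O8 bears a formal negative charge. In the alkene partner C2 carries a methyl group and C4 carries the chlorine. The carbon end of the three-atom unit goes to the chlorine-bearing carbon, and the oxygen end goes to the methyl-bearing carbon. What happens to the old multiple bonds? C1-N6 drops to a double bond, and C4-C2 drops to a single bond. The product ring holds five atoms, namely C1, N6, O8, C2 and C4. At the transition state the reacting atoms form a ring of five atoms as well.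

So what is open? You have two new bonds at two different ends. Where on the path does the transition state lie? How long are C1-C4 and O8-C2 there, and how much bond is in each? Do the bond changes come in one stage or in several? How high is the barrier? Hold these questions and walk the path with me from the reactant end.

Two conventions are needed for that walk. On the measure of bonding, the bond orders are of Wiberg's kind, in the IAO basis. On energies, unless something else is named, an energy here is an electronic energy at B3LYP-D3(BJ)/def2-SVP in the gas phase, and a barrier is counted from the complex of the two partners.

Now to the top of the path. Keep your eye on the two gaps, carbon to carbon and oxygen to carbon, and on the bond order in each. In the calculation, at 33% of the stretch of the path in which the bonds change the electronic energy at B3LYP-D3(BJ)/def2-SVP in the gas phase is 17.8 kcal/mol above the complex of the two partners, with C1-C4 at 2.19 Å (bond order 0.31), O8-C2 at 2.29 Å (0.23). Where is that on the scale of the bond changes? Judged by how far the bond changes have come, the transition state is early. How high is it, then? The climb comes out as a 17.8 kcal/mol barrier in electronic energy above the complex of the two partners at B3LYP-D3(BJ)/def2-SVP in the gas phase. A second energy evaluation on the same geometries gives a 20.1 kcal/mol barrier in electronic energy above the complex of the two partners at ωB97M-V/def2-TZVP//B3LYP-D3(BJ)/def2-SVP in the gas phase.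

Next, the shape of the path. Is there a pause somewhere between the two ring closures? The computed answer is that along the path the bonds change in one stage. You can also ask of each new bond where its own midpoint lies. For the carbon-carbon contact, C1-C4 reaches half of its change at 45% of the stretch of the path in which the bonds change. For the oxygen-carbon contact, O8-C2 reaches half of its change at 53% of that stretch.

What remains is the product end. Look again at the same two distances, now as ring bonds of the five-membered heterocycle, and at the energy that goes with them. In the optimised path, at 100% of the stretch of the path in which the bonds change the electronic energy at B3LYP-D3(BJ)/def2-SVP in the gas phase is 29.9 kcal/mol below the complex of the two partners, with C1-C4 at 1.53 Å (bond order 0.98), O8-C2 at 1.60 Å (0.84).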